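How high is the barrier for this step, and does the number depend on the level of theory?

Let us read the drawing patiently before any number: `C[C@@]1(C2CC2)C[C@@H:6]2[CH:9]=[CH:5][C@H:7]1[N:1]=[N:2]2>>C[C@@]1(C2CC2)C[CH:6]=[CH:9][CH:5]=[CH:7]1.[N:2]#[N:1]`. The reactant is a bicycle with two bridgehead carbons, C6 and C7, and each of them carries one hydrogen and one nitrogen, N2 on C6 and N1 on C7. No substituent stands on a reacting atom itself. The groups stand next door: C7 is bonded to the ring carbon that bears a methyl group and a cyclopropyl group, while C6 is bonded to the methylene group of that same bridge. The third bridge is C9 and C5, joined by a double bond, with C9 on C6 and C5 on C7.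

As drawn, from left to right, this step is a retro-Diels-Alder loss of dinitrogen from the bicyclic adduct of an azine and an alkene.

Two bonds break, C6-N2 and N1-C7, and N1 and N2 leave as `N#N`. In the ring left behind, `C[C@]1(C2CC2)[CH:7]=[CH:5][CH:9]=[CH:6]C1`, C6-C9 rises to a double bond, C7-C5 rises to a double bond, and C5-C9 drops to a single bond. The methyl and cyclopropyl groups stay on their carbon. That leaves two open questions. How high is the saddle point between these two sides? And how far does that number differ from level to level?

The saddle point and the minima on both sides were optimised at B3LYP-D3(BJ)/def2-SVP; each other level is a single point on those geometries. The level is B3LYP-D3(BJ)/def2-SVP in the gas phase and the energies are given in electronic energy, unless something else is named; a barrier is counted from the reactant at its lowest located minimum. On that footing the step has a 7.7 kcal/mol barrier at B3LYP-D3(BJ)/def2-SVP in the gas phase, in electronic energy, above the reactant at its lowest located minimum. The first single point gives a 7.0 kcal/mol barrier at B3LYP-D3(BJ)/6-31G(d)//B3LYP-D3(BJ)/def2-SVP in the gas phase, in electronic energy, above the reactant at its lowest located minimum. The second keeps that basis set and changes the functional, and it gives a 10.6 kcal/mol barrier at M06-2X/6-31G(d)//B3LYP-D3(BJ)/def2-SVP in the gas phase, in electronic energy, above the reactant at its lowest located minimum.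

Now the two sides of the step, as separate molecules. For the whole step the calculation arrives at a -35.4 kcal/mol reaction energy at B3LYP-D3(BJ)/def2-SVP in the gas phase, in electronic energy, between the separate, relaxed molecules of the two sides. The first single point gives a -33.5 kcal/mol reaction energy at B3LYP-D3(BJ)/6-31G(d)//B3LYP-D3(BJ)/def2-SVP in the gas phase, in electronic energy, between the separate, relaxed molecules of the two sides. The second gives a -33.8 kcal/mol reaction energy at M06-2X/6-31G(d)//B3LYP-D3(BJ)/def2-SVP in the gas phase, in electronic energy, between the separate, relaxed molecules of the two sides.

Last, set each single point against the level of the geometries. In electronic energy in the gas phase, the change from B3LYP-D3(BJ)/def2-SVP to B3LYP-D3(BJ)/6-31G(d)//B3LYP-D3(BJ)/def2-SVP moves the barrier, counted from the reactant at its lowest located minimum, by 0.7 kcal/mol, which counts as about the same. For the second single point, in electronic energy in the gas phase, the change from B3LYP-D3(BJ)/def2-SVP to M06-2X/6-31G(d)//B3LYP-D3(BJ)/def2-SVP raises the barrier, counted from the reactant at its lowest located minimum, by 2.9 kcal/mol.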